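`C[C@@]1(O)C[N@+:8]2(C)[CH-:1][C@H:5]12`

The question is what becomes of the bonds N8-C5, C1-C5 and N8-C1 in `C[C@@]1(O)C[N@+:8]2(C)[CH-:1][C@H:5]12>>CC1(O)C[N:8](C)[CH:1]=[CH:5]1`, and what barrier the calculation gives for this step.

The class of this step gathers steps that start from one molecule, drawn from a public data set and recomputed alike, in each of which, as here, a carbon-nitrogen bond breaks and a carbon-carbon single bond becomes a double bond.

In the steps of one class the same bonds change and the same ones share an atom; the members have at most 10 non-hydrogen atoms.

The bond to be broken is N8-C5, and the drawing shows no new bond to be made between atoms that stand apart in the reactant. The reactant is a bicyclic ylide. N8 carries a formal positive charge, a methyl group and four bonds to carbon; C1 carries a formal negative charge and one hydrogen. N8, C1 and C5 make up a three-membered ring. That ring shares the bond N8-C5 with a four-membered ring, which runs from N8 through a methylene carbon and a quaternary carbon to C5. The quaternary carbon bears a methyl group and a hydroxyl group, and C5 bears one hydrogen. Breaking N8-C5 merges the two rings into one. The product has a single five-membered ring of N8, C1, C5, the quaternary carbon and the methylene carbon, in which C1-C5 rises to a double bond. N8 and C1 now bear no formal charge.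

Counted from the minimum at the reactant end of the path: electronic energies, gas phase, geometries from B3LYP-D3(BJ)/def2-SVP throughout.

From B3LYP-D3(BJ)/def2-SVP to ωB97M-V/def2-TZVP this step's barrier goes from 14.7 kcal/mol to 16.8 kcal/mol: by +2.1 kcal/mol.

That move has a median of +2.2 kcal/mol in its class (87 steps computed alike) and runs from +0.6 kcal/mol to +4.3 kcal/mol in eight of ten: this step lies inside that span.

With the median of the class added, the barrier at B3LYP-D3(BJ)/def2-SVP met the one at ωB97M-V/def2-TZVP within 2.1 kcal/mol in eight of ten or more of the counted steps; the same sum and allowance serve for a next step computed alike.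

This step's own barriers, 14.7 kcal/mol at B3LYP-D3(BJ)/def2-SVP and 16.8 kcal/mol at ωB97M-V/def2-TZVP, differ by 2.1 kcal/mol; once the median is added the distance is 0.1 kcal/mol (the sum: 16.9 kcal/mol): within the allowance.

The 87 steps counted include this step.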